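On seeing `O=[CH:9][CH2:4]O.C[CH:8](C)O>>C[C:8](C)(O)[CH:9]=O.O[CH3:4]`, the forecaster reasoned that two groups would trade places between two carbon centres. Partner A is `C[CH:8](C)O`, which bears H8 and C8, and partner B is `O=[CH:9][CH2:4]O`, which bears C4 and C9. Read off the drawing, C9 is the aldehyde carbon of partner B and is bonded to C4, a carbon with a hydroxyl group on it. In partner A, C8 carries two methyl groups, a hydroxyl group and H8. The bonds C4-C9 and C8-H8 break, while H8-C4 and C8-C9 form. The products are `C[C:8](C)(O)[CH:9]=O`, with the aldehyde carbon now on C8, and `[CH3:4]O`, with the former H8 now on C4. C4, C9, C8 and H8 make up a ring of four atoms at the transition state.

The forecaster reasoned that a four-centre exchange of single bonds would be among the costliest of elementary steps. It reasoned that no lone pair or pi system was placed to offer a cheap route. It expected the hydroxyl groups and the carbonyl to lend some stabilisation and to leave the step costly all the same. The forecaster argued that both sides carried the same set of bond types and that the step should be close to neutral in energy. It expected a central transition state from that balance. At that point C4-C9 should be stretched past a normal single bond. The forecaster pictured H8 shared almost evenly between C8 and C4, and it expected H8-C4 to be of intermediate length. The forecaster concluded with one firm figure for the barrier.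

What does the calculation make of this exchange? The optimised saddle point has a single imaginary frequency of 1187i cm-1. Of the stretching of the four forming and breaking bonds in the imaginary mode, C8-H8 makes up 49%, and of the stretching of the four forming and breaking bonds in the imaginary mode, H8-C4 makes up 47%. The path has a single stage.

Where does the hydrogen stand on its way across? Take the carbon it leaves: the path shows a C8-H8 distance of 1.11 Å at the reactant end of the path and a C8-H8 distance of 1.56 Å at the transition state. Over on the receiving carbon, the path shows an H8-C4 distance of 1.11 Å at the product end of the path and an H8-C4 distance of 1.64 Å at the transition state. The forecast of 1.50 Å for H8-C4 is 0.14 Å shorter than the calculated value.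

Now for the carbon skeleton, where C9 has to change partners. On the side it leaves, the path has a C4-C9 distance of 1.51 Å at the reactant end of the path and a C4-C9 distance of 1.94 Å at the transition state. The forecast of 2.10 Å for C4-C9 is 0.16 Å longer than the calculated value. On the side it joins, the path has a C8-C9 distance of 1.99 Å and a C8-C9 distance of 1.53 Å at the product end of the path.

Distances alone leave open how the electrons have moved between these atoms, so the bonds need a second measure. By bond order is meant the Wiberg bond order in the IAO basis, by charge the IAO charge, at B3LYP-D3(BJ)/def2-SVP. For the two bonds around the hydrogen, C8-H8 has covered 82% of the way to its product bond order at the transition state, and H8-C4 has covered 16% of the way to its product bond order. For the two bonds around C9, C4-C9 has covered 52% of the way to its product bond order, and C8-C9 has covered 44% of the way to its product bond order. On average the four forming and breaking bonds stand at 49% of their change in bond order. The four bonds also give a synchronicity of 0.75 at the transition state. The blind forecast that the transition state would be central holds: the saddle point is central.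

That leaves the energies. Energies are given in electronic energy at M06-2X/def2-TZVP//B3LYP-D3(BJ)/def2-SVP in the gas phase, unless something else is named, and a barrier is counted from the separated molecules. The exchange as a whole comes with a -0.2 kcal/mol reaction energy in electronic energy between the separate, relaxed molecules of the two sides at M06-2X/def2-TZVP//B3LYP-D3(BJ)/def2-SVP in the gas phase.

A look at the frontier orbitals of the two molecules comes next. Partner A has the HOMO of partner A at -7.2 eV at B3LYP-D3(BJ)/def2-SVP and the LUMO of partner A at 1.2 eV at B3LYP-D3(BJ)/def2-SVP. Partner B has the HOMO of partner B at -7.7 eV at B3LYP-D3(BJ)/def2-SVP and the LUMO of partner B at -1.2 eV at B3LYP-D3(BJ)/def2-SVP. The gap from the HOMO of partner B to the LUMO of partner A at B3LYP-D3(BJ)/def2-SVP, 8.9 eV, is larger than the gap from the HOMO of partner A to the LUMO of partner B at B3LYP-D3(BJ)/def2-SVP, 6.0 eV. How much charge crosses between the molecules? Partner A has given up 0.38 e of charge at the transition state, and partner B has taken up 0.38 e of charge at the transition state.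

What does it cost to bend both molecules into place? Partner A needs 49.2 kcal/mol of electronic energy to distort partner A into its transition-state shape at B3LYP-D3(BJ)/def2-SVP in the gas phase. Partner B needs 46.9 kcal/mol of electronic energy to distort partner B into its transition-state shape at B3LYP-D3(BJ)/def2-SVP in the gas phase. Once bent, the pair has an electronic interaction energy of -27.4 kcal/mol between the two distorted partners at the transition state at B3LYP-D3(BJ)/def2-SVP in the gas phase. The 49.2 kcal/mol of electronic energy to distort partner A, the 46.9 kcal/mol of electronic energy to distort partner B and the electronic interaction energy of -27.4 kcal/mol between them add up to the barrier of 68.7 kcal/mol in electronic energy above the separated molecules at B3LYP-D3(BJ)/def2-SVP in the gas phase. Next to that stands a barrier of 74.6 kcal/mol in electronic energy above the separated molecules at M06-2X/def2-TZVP//B3LYP-D3(BJ)/def2-SVP in the gas phase. The blind forecast of 75.0 kcal/mol for the barrier in electronic energy above the separated molecules at M06-2X/def2-TZVP//B3LYP-D3(BJ)/def2-SVP in the gas phase lies 0.4 kcal/mol over the calculated value and counts as a hit.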